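The bonds at stake can be read from this step: `[Rh+2:1]<-1<-2<-3<-4([O:5]C(=[O:3])C(C)(C)C)(<-[c]5([c]4(C)[c]3([c-]1(C)[c]52C)C)C)<-[n:6]1c(N(C)c2ccc(OC)cc2)nccc1-c1ccnc[cH:4]1>>[Rh+2:1]<-1<-2<-3<-4<-5(<-[O:5]=C([OH:3])C(C)(C)C)([c:4]6c(-c7ccnc([n:6]71)N(c1ccc(OC)cc1)C)ccnc6)<-[c-]1([c]5([c]4([c]2(C)[c]13C)C)C)C`. By the drawing, Rh1-C4 and H4-O3 form, and C4-H4 breaks. What happens here is a carbon-hydrogen cleavage at rhodium in which a bound carboxylate takes the hydrogen. In the starting complex Rh1 bears pentamethylcyclopentadienyl and pivalate. The pivalate holds Rh1 through O5, O3 is its free carbonyl oxygen, and N6 of the pyrimidine ring is also attached to Rh1. Though it is not drawn, at the start C4 is in contact with Rh1. H4 sits on C4 of the pyridine ring. The neural network potential OrbMol v2 yielded both geometries and energies. The system bears one positive charge, and the counterion was left out.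

The forecaster, given the drawing, the kind of step and a note on the starting form, and no number, read the metal as a cationic half-sandwich whose free carbonyl oxygen O3 was well placed to reach H4. It reasoned that the contact of C4 with Rh1 made the start a pre-organised complex, with the cost of rotating the arene and opening a site largely paid, and it therefore looked for a modest barrier, set mainly by the electrophilic metal and the internal base pulling on the proton together. It took the electron-poor pyridine ring to make H4 relatively acidic, which favoured a deprotonation-led saddle point, and it counted pivalate as a fairly strong base, while the bulky methylated ring and the amino-aryl group beside N6 added some strain. For the end it weighed a strong metal-aryl bond against the loss of an anionic oxygen donor in a cation, with neutral pivalic acid staying on through O5, and it judged the step nearly thermoneutral, perhaps slightly downhill. At the saddle point it pictured the bond from Rh1 to C4 as nearly formed and the bond from C4 to H4 as clearly stretched, with the proton partly transferred to O3.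

At the top Rh1-C4 stands at 2.20 Å; it is 2.54 Å at the outset and 2.01 Å at the finish. The guess of 2.19 Å for Rh1-C4 at the saddle ended up 0.01 Å too short. C4-H4 is 1.09 Å at the outset and 1.30 Å at the top. The guess for C4-H4 at the transition state, 1.33 Å, was 0.03 Å too long. H4-O3 is 1.33 Å at the top and 0.98 Å at the finish, and the angle C4-H4-O3 measures 167° at the top. Rh1-O5 moves from 2.07 Å at the outset to 2.11 Å at the top and to 2.17 Å at the finish. Rh1-N6 moves from 2.22 Å at the outset to 2.20 Å at the top and to 2.21 Å at the finish. The angle O5-Rh1-C4 is 93° at the top, and the angle N6-Rh1-C4 passes from 76° at the top to 78° at the finish.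

OrbMol v2 imitates ωB97M-V/def2-TZVPD, and a small network taught at this level on like steps corrected its electronic energies. Electronic energies contain no zero-point energy, and a hydrogen moves in this step. Numbers mean gas-phase electronic energy, measured from the starting minimum. The calculation places a saddle point 7.1 kcal/mol above the start. A single initial conformer lies behind the barrier. The barrier starts from the form with one free carboxylate arm, not from the chelate. The guess for the barrier, 11.0 kcal/mol, lay 3.9 kcal/mol too high. The end lies 11.5 kcal/mol below the start, which leaves 18.6 kcal/mol for the reverse step. The guess for end minus start, -1.0 kcal/mol, proved 10.5 kcal/mol too high.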